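`C[Si:1](C)(C)[C@@H:2]1[CH:5]=[CH:4][CH:3]=[C:7]1F>>C[Si:1](C)(C)[C@:7]1(F)[CH:2]=[CH:5][CH:4]=[CH:3]1`

`C[Si:1](C)(C)[C@@H:2]1[CH:5]=[CH:4][CH:3]=[C:7]1Cl>>C[Si:1](C)(C)[C@:7]1(Cl)[CH:2]=[CH:5][CH:4]=[CH:3]1`

Each of the two reactions drawn here, read from left to right, is a [1,5]-sigmatropic shift of a silyl group around a cyclopentadiene ring.

What stays the same in the fluoro member and the chloro member is the frame. Each reactant is a ring of five carbon atoms with two double bonds and one ring carbon that carries a hydrogen and a trimethylsilyl group. That ring carbon is C2, and the silicon on it is Si1, with its three methyl groups. C7 is the ring neighbour of C2. In both reactions, the Si1-C7 bond forms and the Si1-C2 bond breaks in the same step. The double bonds of the ring change places: C2-C5 rises to a double bond, C3-C4 rises to a double bond, C7-C3 drops to a single bond and C4-C5 drops to a single bond. The one group that is changed is the halogen on C7: fluorine in the fluoro member, chlorine in the chloro member. It sits directly on the atom that gains the bond to silicon, and next to C2, the atom that loses its bond to silicon. The fluoro member gives a ring whose C7 carries both the trimethylsilyl group and fluorine; the chloro member gives the same ring with chlorine on C7. The other four ring carbons of each product carry one hydrogen apiece.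

The barriers are told in electronic energy, all of them at B3LYP-D3(BJ)/def2-SVP; two barriers that lie 1.0 kcal/mol or less apart count as too close to call; a barrier means, for both members, the height above the reactant at its lowest located minimum; the energies in both media rest on the geometries optimised in the gas phase.

The fluoro member's barrier stands at 20.2 kcal/mol and the chloro member's at 19.0 kcal/mol in the gas phase: the two lie 1.2 kcal/mol apart, and the chloro member has the lower barrier.

In a conductor-like polarizable continuum model of acetonitrile the calculation gives 19.9 kcal/mol for the fluoro member and 18.9 kcal/mol for the chloro member: the two lie 1.0 kcal/mol apart, too close to call.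

With the change of medium the fluoro member's barrier moves by -0.3 kcal/mol and the chloro member's by -0.1 kcal/mol: the gap (the chloro member's barrier less the fluoro member's) goes from -1.2 kcal/mol to -1.0 kcal/mol and so moves by 0.2 kcal/mol.

With 132 pairs of 107 reactions of this class counted, the same change of medium moves a barrier by 0.1 kcal/mol in the median and a pair's gap by 0.2 kcal/mol, sizes without sign; eight of ten gaps move by 0.5 kcal/mol or less; of the 98 pairs whose gap is called in the gas phase, the order is kept in the conductor-like model of acetonitrile by 95, turned round by none and too close to call for 3; this pair is among those counted.

Turning to a further pair of the class, what the gap is in the gas phase serves as the estimate in the conductor-like model of acetonitrile, and 0.5 kcal/mol is what eight of ten keep within; a barrier by itself moves by 0.1 kcal/mol in the median, no further than a gap (0.2 kcal/mol); none of these numbers says how accurate the continuum model is.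

This pair's gap moves by 0.2 kcal/mol, within the 0.5 kcal/mol that eight of ten keep; and the order that is called in the gas phase cannot be called in the conductor-like model of acetonitrile.

How often such an estimate holds was counted on some computed cases of the class; for further cases it may hold less often.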